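An isopropyl group on one alkene carbon and a boron-containing ring on the methylene next to the other alkene carbon are the groups that stand at the reacting atoms of `CC(C)/[CH:9]=[CH:4]/[CH2:1][B:2]1OCCO1>>CC(C)[C@@H:9]([CH:4]=[CH2:1])[B:2]1OCCO1`. As drawn, from left to right, this step is a 1,3-borotropic shift of an allylboron compound. In the reactant, C9 carries the isopropyl group and one hydrogen, and a double bond joins it to C4, which also carries one hydrogen. That double bond is drawn trans: the isopropyl group on C9 and the methylene C1 on C4 stand on opposite sides of it. C1 has two hydrogens and links C4 to the boron atom B2. B2 lies in a five-membered ring, made up of the boron atom, two oxygens and the two carbons of an ethylene bridge. Boron therefore bears two oxygens and one carbon, and the ring is a cyclic boronic ester. Reactant and product are isomers, and no bond of that ring is among those that change. Along the three-carbon chain, B2-C1 breaks and B2-C9 forms. C1-C4 rises to a double bond, and C4-C9 drops to a single bond. The product has a terminal vinyl group, in which C1 is now a methylene end double-bonded to C4. C9 now bears hydrogen, the isopropyl group, that vinyl group and B2. These are four different substituents, which make C9 a stereocentre, drawn with a single configuration. The reactant as drawn has no stereocentre. Counted from the reactant at its lowest located minimum: electronic energies, gas phase, geometries from B3LYP-D3(BJ)/def2-SVP throughout. This step's barrier is 38.6 kcal/mol at M06-2X/def2-TZVP and 40.3 kcal/mol at ωB97M-V/def2-TZVP: it moves by +1.7 kcal/mol. Over 87 steps of the class, computed alike, that change has a median of +1.6 kcal/mol; its middle eight tenths run from +1.2 kcal/mol to +1.8 kcal/mol: this step lies inside that span. For a next step of this class computed alike: add the class's median to the barrier at M06-2X/def2-TZVP and allow for 0.4 kcal/mol: in eight of ten or more of these steps the sum lay that near the barrier at ωB97M-V/def2-TZVP. This step's own sum, 40.2 kcal/mol, misses its barrier at ωB97M-V/def2-TZVP by 0.1 kcal/mol: within the allowance; without the median added the miss is 1.7 kcal/mol; this step is itself among the 87 steps counted.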